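Notes to self on a pair of methoxy shifts. What the drawings give: the methyl member is `C=[C:7]=[CH:1][C:3](C)(N)[O:4]C>>C=[C:7]([O:4]C)/[CH:1]=[C:3](/C)N`, the hydrogen member is `C=[C:7]=[CH:1][CH:3](N)[O:4]C>>C=[C:7]([O:4]C)/[CH:1]=[CH:3]\N`. In both reactants C3 is a saturated carbon that carries the amino group, the methoxy oxygen O4 and the allenyl carbon C1. C1 is double-bonded to C7, the middle carbon of the allene. In both products O4 sits on C7. C7-O4 forms and C3-O4 breaks. C7-C1 drops to a single bond, and the bond between C1 and C3 rises to a double bond. The reacting atoms C7, C1, C3 and O4 make a ring of four atoms at the saddle point.

The one change is the fourth group on C3: methyl or hydrogen. That puts it directly on an atom that gives up a bond, namely C3-O4.

What would one expect from the structures alone? The forecaster pictured a polarised transition state, with negative charge expected on the departing oxygen and positive charge expected on C3. The forecaster reasoned that the amino nitrogen would spread that positive charge, and that any further donor on C3 should stabilise the transition state. A methyl group on C3 should therefore help. The forecaster also argued that the methyl product would hold a more substituted alkene at C3, and that the transition state should feel part of that gain. In the hydrogen member the amino group would have to carry the positive charge alone. The methyl member was expected to have the lower barrier, by a moderate margin.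

Conventions before any energy: barriers are counted from the reactant as the data set optimised it on its own; unless something else is named they are given in electronic energy, in the gas phase, at B3LYP-D3/TZVP. The energies are the RGD1 data set's own, at B3LYP-D3/TZVP; the set assigned each saddle point to its reaction with a trained classifier and reports no path followed from any of them at a DFT level; bond orders and charges are ours, at B3LYP-D3(BJ)/def2-SVP on the data set's geometries. On which member: the blind forecast that the methyl member would have the lower barrier holds: the barrier in electronic energy at B3LYP-D3/TZVP in the gas phase (above the reactant as the data set optimised it on its own) for the hydrogen member, 46.2 kcal/mol, is higher than that for the methyl member, 42.4 kcal/mol. For the difference the calculation gives this result: the barrier in electronic energy at B3LYP-D3/TZVP in the gas phase (above the reactant as the data set optimised it on its own) of the methyl member lies 3.8 kcal/mol below that of the hydrogen member. On the size of the gap: the blind forecast of 4.0 kcal/mol for the gap by which the methyl member would lie below the other, both barriers taken in electronic energy at B3LYP-D3/TZVP in the gas phase (above the reactant as the data set optimised it on its own), came out 0.2 kcal/mol too large, which counts as a hit.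

Now the two saddle points side by side. For what follows, by bond order is meant the Wiberg bond order in the IAO basis, by charge the IAO charge, at B3LYP-D3(BJ)/def2-SVP on the data set's geometries. The group sits on C3. The bond to ask about next is C3-O4, set against C7-O4. The calculation finds that at the transition state of the methyl member, C7-O4 is less advanced than C3-O4, and that at the transition state of the hydrogen member, C7-O4 is less advanced than C3-O4. On position, the transition state is central in both members. Across the pair, the two members are about the same in the share of its change in bond order that C7-O4 has made, the share of its change in bond order that C3-O4 has made, the charge on C7 and the charge on O4, all at the transition state.

What differs is the atom that carries the varied group: the calculation finds that the charge on C3 at the transition state of the hydrogen member, 0.15 e, is more negative than that at the transition state of the methyl member, 0.31 e.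

Finally the product side, where the calculation finds that the reaction energy in electronic energy at B3LYP-D3/TZVP in the gas phase (between the molecules of the two sides, each as the data set optimised it on its own) for the hydrogen member, -23.8 kcal/mol, and that for the methyl member, -24.6 kcal/mol, are about the same.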